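`[CH:4]#[N+:7][CH2-:2].C/[CH:8]=[CH:5]\CC#N`

Question: what does replacing the hydrogen on C4 by a phenyl group do to the barrier and the transition state of this cycloaddition?

The hydrogen member is drawn as `[CH:4]#[N+:7][CH2-:2].C/[CH:8]=[CH:5]\CC#N>>C[C@@H:8]1[CH:4]=[N:7][CH2:2][C@@H:5]1CC#N`, and the phenyl member as `c1ccc([C:4]#[N+:7][CH2-:2])cc1.C/[CH:8]=[CH:5]\CC#N>>C[C@H:8]1[C:4](c2ccccc2)=[N:7][CH2:2][C@H:5]1CC#N`. The alkene partner `C/[CH:8]=[CH:5]\CC#N` is the same in both: C8 carries a methyl group, C5 carries a cyanomethyl group, and the two groups stand cis. The other partner is a chain of C4, N7 and C2, with a formal positive charge on N7 and a formal negative charge on C2. The varied group sits on C4, an atom that gains a bond: C4-C8 forms, C2-C5 forms at the methylene end, C4-N7 drops from a triple to a double bond, and C8-C5 drops to a single bond. The product is a five-membered cyclic imine, and the varied group stays on its imine carbon.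

From the structures the forecaster expected the phenyl group to conjugate with the dipole and to lower its energy relative to the separated partners. It reasoned that part of this stabilization would be surrendered on the way to the trigonal imine carbon. It argued as well that the ring would leave the dipole less eager to donate into the alkene. The forecaster judged that a flat ring next to the forming C4-C8 bond would add nonbonded repulsion. So the forecaster expected the hydrogen member to have the lower barrier, and it guessed a definite size for the gap.

Unless something else is named, an energy here is an electronic energy at ωB97M-V/def2-TZVP on geometries from B3LYP-D3(BJ)/def2-SVP in the gas phase and a barrier is counted from the separated molecules. The blind forecast that the hydrogen member would have the lower barrier does not hold: the barrier in electronic energy above the separated molecules at ωB97M-V/def2-TZVP//B3LYP-D3(BJ)/def2-SVP in the gas phase for the hydrogen member, 7.8 kcal/mol, is higher than that for the phenyl member, 5.4 kcal/mol. On the size of the gap, the blind forecast of 3.0 kcal/mol for the gap by which the hydrogen member would lie below the other, both barriers taken in electronic energy above the separated molecules at ωB97M-V/def2-TZVP//B3LYP-D3(BJ)/def2-SVP in the gas phase, came out 5.4 kcal/mol too large. In the calculation, the barrier in electronic energy above the separated molecules at ωB97M-V/def2-TZVP//B3LYP-D3(BJ)/def2-SVP in the gas phase of the phenyl member lies 2.4 kcal/mol below that of the hydrogen member.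

The transition states come next, bond by bond. The bond orders are of Wiberg's kind, in the IAO basis, at B3LYP-D3(BJ)/def2-SVP. The bond to ask about next is C4-C8, on the atom that bears the varied group, and then C2-C5 at the methylene end. At the transition state of the hydrogen member, C4-C8 and C2-C5 are about equally far along, and C4-C8 and C2-C5 are about equally far along at the transition state of the phenyl member. The transition state is early in both members. Set side by side, the two members are about the same in the mean share of their change in bond order that the two forming bonds have made, the share of its change in bond order that C4-C8 has made, the share of its change in bond order that C2-C5 has made and the synchronicity, all at the transition state.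

At the end of the step, the reaction energy in electronic energy between the separate, relaxed molecules of the two sides at ωB97M-V/def2-TZVP//B3LYP-D3(BJ)/def2-SVP in the gas phase for the phenyl member, -78.9 kcal/mol, is lower than that for the hydrogen member, -76.6 kcal/mol. Last, for a second look at the two barriers, the barrier in electronic energy above the separated molecules at B3LYP-D3(BJ)/def2-SVP in the gas phase for the hydrogen member, 5.0 kcal/mol, is higher than that for the phenyl member, 1.9 kcal/mol.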